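What could the forecaster see? A drawing: `C[S:6]CC1OCCO1.C[CH2:5][Cl:7]>>C[S@+:6](CC1OCCO1)[CH2:5]C.[Cl-:7]`. What could it not see? Any length, any charge, any energy. The step drawn here, read from left to right, is a bimolecular alkylation of a sulfide by an alkyl halide to a sulfonium salt. Partner A is `C[S:6]CC1OCCO1`, which bears S6, and partner B is `C[CH2:5][Cl:7]`, which bears C5 and Cl7. The drawing settles a few things. S6 carries a methyl group and a methylene group, and that methylene group is joined to a five-membered ring with two oxygen atoms. C5 carries a methyl group and Cl7. S6-C5 forms and C5-Cl7 breaks, and two neutral molecules end as a sulfonium cation and a chloride anion.

What can be reasoned from that alone? The forecaster thought that a neutral sulfur attacking an alkyl chloride would be a slow process. It reasoned that the ring oxygen atoms would dampen the sulfur only mildly. It reasoned that the methyl group on C5 would add a little resistance to attack from the side opposite the chlorine. Chloride was thought to be a competent leaving group and no outstanding one. The forecaster expected the polar continuum to stabilise the separating charge, and it expected the cost of bringing two molecules together to add to the barrier. From this the forecaster inferred a value for the barrier in free energy. The forecaster expected C5-Cl7 to be stretched well beyond its normal length. It reasoned that the size of sulfur would keep S6-C5 long. It judged that both partial bonds would be elongated by comparable fractions. It concluded that the transition state would be central.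

Each of these claims needs its own number, so the questions come one at a time. Is there a true saddle point between the two sides? The calculation finds a single imaginary frequency of 358i cm-1, and along the path the bonds change in one stage.

Where do the atoms sit at that point? Take the new bond. The path closes with S6-C5 at 1.84 Å at the product end of the path, and it passes through S6-C5 at 2.51 Å at the transition state. The forecast of 2.45 Å for S6-C5 was 0.06 Å too short, which counts as a hit.

The other bond needs the same check. The path opens with C5-Cl7 at 1.84 Å at the reactant end of the path and passes through C5-Cl7 at 2.47 Å at the transition state. The forecast of 2.35 Å for C5-Cl7 was 0.12 Å too short, which counts as a hit.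

Can a length alone say how much of a bond remains? A second measure is needed for that. Charges are IAO charges and bond orders are Wiberg bond orders in the IAO basis, at B3LYP-D3(BJ)/ma-def2-SVP (with p functions on hydrogen). The optimised structure carries a bond order of 0.39 for S6-C5 at the transition state and a bond order of 0.38 for C5-Cl7. What of the motion across the saddle point? S6-C5 makes up 50% of the stretching of the two forming and breaking bonds in the imaginary mode, and C5-Cl7 makes up 50% of the stretching of the two forming and breaking bonds in the imaginary mode. How far has each bond come from where it began? S6-C5 has made 40% of its change in bond order at the transition state, and C5-Cl7 has made 61% of its change in bond order. The two forming and breaking bonds have made 50% of their change in bond order on average, and the same structure has a synchronicity of 0.80 at the transition state. As for the place of the transition state on the path, the blind forecast that the transition state would be central holds: the transition state is central.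

Where has the charge gone by then? The path takes the chlorine from -0.19 e on Cl7 at the reactant end of the path to -0.70 e on Cl7 at the transition state. The sulfur runs from 0.04 e on S6 at the reactant end of the path to 0.26 e on S6 at the transition state, and the carbon between them runs from -0.19 e on C5 at the reactant end of the path to -0.08 e on C5 at the transition state. Counted by molecule, partner A has given up 0.30 e of charge at the transition state, and partner B has taken up 0.30 e of charge at the transition state.

Only now does the question of cost arise, and an energy means nothing until its terms are fixed. The level is ωB97M-V/def2-TZVP//B3LYP-D3(BJ)/ma-def2-SVP (with p functions on hydrogen) in a conductor-like polarizable continuum model of acetonitrile and the energies are given in free energy (low modes after Grimme, 1 M), unless something else is named; a barrier is counted from the separated molecules; the geometries were optimised in that medium too. Which partner pays for reaching this geometry? The electronic distortion energy of partner B at B3LYP-D3(BJ)/ma-def2-SVP (with p functions on hydrogen) in a conductor-like polarizable continuum model of acetonitrile, 26.2 kcal/mol, is larger than that of partner A, 0.7 kcal/mol. Does the account close? The 0.7 kcal/mol of electronic energy to distort partner A, the 26.2 kcal/mol of electronic energy to distort partner B and the electronic interaction energy of -13.4 kcal/mol between them add up to the barrier of 13.5 kcal/mol in electronic energy above the separated molecules at B3LYP-D3(BJ)/ma-def2-SVP (with p functions on hydrogen) in a conductor-like polarizable continuum model of acetonitrile. What does the continuum contribute to that climb? Going from the gas phase to a conductor-like polarizable continuum model of acetonitrile at B3LYP-D3(BJ)/ma-def2-SVP (with p functions on hydrogen), both on the geometries optimised in a conductor-like polarizable continuum model of acetonitrile, in electronic energy, lowers the barrier, counted from the separated molecules, by 7.0 kcal/mol. And what separates the two ends of the step? The calculation has a reaction energy in free energy (low modes after Grimme, 1 M) between the separate, relaxed molecules of the two sides at ωB97M-V/def2-TZVP//B3LYP-D3(BJ)/ma-def2-SVP (with p functions on hydrogen) in a conductor-like polarizable continuum model of acetonitrile that comes to 5.6 kcal/mol.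

One question remains: how high is the climb in free energy, and how much does that figure depend on the functional? The barrier in free energy (low modes after Grimme, 1 M) above the separated molecules in a conductor-like polarizable continuum model of acetonitrile, always with the saddle point and the minima on both sides as optimised at B3LYP-D3(BJ)/ma-def2-SVP (with p functions on hydrogen), comes to 23.5 kcal/mol at B3LYP-D3(BJ)/ma-def2-SVP (with p functions on hydrogen), 25.8 kcal/mol at B3LYP-D3(BJ)/def2-TZVP, 29.7 kcal/mol at PBE0-D3(BJ)/def2-TZVP, 32.2 kcal/mol at ωB97X-D/def2-TZVP and 31.7 kcal/mol at ωB97M-V/def2-TZVP. The blind forecast of 27.0 kcal/mol for the barrier in free energy (low modes after Grimme, 1 M) above the separated molecules at ωB97M-V/def2-TZVP//B3LYP-D3(BJ)/ma-def2-SVP (with p functions on hydrogen) in a conductor-like polarizable continuum model of acetonitrile was 4.7 kcal/mol too low.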